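What changes in this molecule when it rearranges, and how high is the barrier for that step?

Look at the drawing: two formyl groups sit on the same carbon of a three-membered ring, `O=[CH:9][C:5]1([CH:6]=[O:8])CC1>>O=[CH:9][O:8][CH:6]=[C:5]1CC1`. In this step, as in every member of its class, a carbon-oxygen bond forms, a carbon-carbon bond breaks, a carbon-carbon single bond becomes a double bond and a carbon-oxygen double bond becomes a single bond; the members are steps that start from one molecule, all from two public data sets and recomputed here. Membership goes by the changing bonds and by which of them share an atom, not by what else the molecule bears; the largest member has 10 non-hydrogen atoms.

Take the reactant atom by atom. C5 is the ring carbon that bears both formyl groups, and it carries no hydrogen; its two ring neighbours are methylene groups. C6 is the carbon of one formyl group, with one hydrogen and a double bond to O8. C9 is the carbon of the other, with one hydrogen and a double bond to its own oxygen. The atoms O8, C6, C5 and C9 lie in a chain, with O8 at one end and C9 at the other. O8-C9 forms, which joins the two ends of that chain, and C5-C9 breaks. C6-C5 rises to a double bond, and O8-C6 drops to a single bond. At the saddle point C5, C6, O8 and C9 make a ring of four atoms. The product is a formate ester: C9 now bears O8, O8 links it to C6, and C5 carries a double bond out of the ring to C6.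

In this class one molecule passes through the saddle point; its barriers here are measured from the minimum at the reactant end of the path, at B3LYP-D3(BJ)/def2-SVP, gas phase, on that level's own geometries and harmonic frequencies. No vibration is ever at rest; what all of them keep at absolute zero is the zero-point energy, and its change enters the barrier. A correction of -1.1 kcal/mol leads from this step's barrier of 57.3 kcal/mol in electronic energy to 56.2 kcal/mol with zero-point energy. In the 244 steps counted for this class the median correction is -2.4 kcal/mol, four in five from -3.3 kcal/mol to -1.3 kcal/mol; this step's correction lies over that range. An estimate for a further step of the class: its electronic barrier with 2.4 kcal/mol taken off, give or take 1.1 kcal/mol; at least four counted steps in five bear that out. Checked on this step itself: 54.9 kcal/mol from the rule, 56.2 kcal/mol from the calculation, a distance of 1.3 kcal/mol, outside the margin.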